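I take the named atoms one by one and say what each is in its molecule. `C/[C:11](C(N)=O)=[CH:2]\[NH2:7]>>C[CH:11](C(N)=O)[C-:2]=[NH2+:7]` is the first reaction. I name four atoms here. C11 is an alkene carbon. It bears a methyl group and a primary carboxamide group. C2 is the other alkene carbon. It bears the hydrogen H2 and the amino nitrogen N7. N7 holds two hydrogens of its own and keeps them throughout. The molecule is an amino-substituted alkene with an amide group on the other alkene carbon.

Now the changes. H2 leaves C2 and lands on the neighbour C11. C2-H2 breaks. C11-H2 forms. C11-C2 drops to a single bond. N7-C2 rises to a double bond. One bond forms and one breaks. I check the product side. C11 now has four single bonds: to the methyl group, to the amide carbon, to the former H2 and to C2. C2 has no hydrogen left and is drawn with a formal negative charge. N7 is drawn with a formal positive charge. Neither charge was there at the start. All atoms stay in one molecule. At the transition state three of the four named atoms form a ring: C11, C2 and H2. N7 stands outside that ring.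

`O=[C:1](O)[NH:10]/[N:4]=[N:13]\[H]>>O=[CH:1]O.[N-:13]=[N+:4]=[NH:10]` is the second reaction. I name five atoms here. C1 is a carboxyl carbon: it holds a carbonyl oxygen, a hydroxyl group and N10. N10 is a nitrogen with one hydrogen, placed between C1 and N4. N4 is doubly bonded to N13. N13 is the end of the chain and bears H13. The molecule is a chain of three nitrogens capped by a carbamic acid group.

The changes here. H13 leaves N13 and goes to C1. N13-H13 breaks. C1-H13 forms. N10-C1 breaks. N10-N4 rises to a double bond. One bond forms and two break. N4 and N13 are drawn doubly bonded on both sides. I check the products. C1 keeps both oxygens and takes H13, which gives formic acid. The three nitrogens form a molecule of their own. N10 keeps its hydrogen, N4 is drawn with a formal positive charge, N13 with a formal negative one. At the transition state the reacting atoms form a ring of five atoms: C1, N10, N4, N13 and H13.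

Where are the two alike? In both, a hydrogen moves onto a carbon. In both, the product side shows a pair of formal charges, one positive and one negative, that the reactant side lacks. In both, a nitrogen ends with a new double bond. Where do they part? In one the hydrogen comes from the carbon next door, in the other from a nitrogen at the opposite end of a chain. One reacting core holds two carbons and one nitrogen, the other one carbon and three nitrogens. The rings at the two saddle points have different sizes. I put the count of molecules down plainly: the second reaction turns one molecule into two, the first reaction one into one; in both a hydrogen is among the atoms whose bonds form or break.

How high is each barrier, and in which kind of energy? All barriers here stand at ωB97M-V/def2-TZVP on geometries from B3LYP-D3(BJ)/def2-SVP in the gas phase; each barrier is counted from the minimum at the reactant end of the path. The frequencies at B3LYP-D3(BJ)/def2-SVP give the zero-point and thermal terms; the temperature is 298.15 K. The barrier of the first reaction, kind by kind, in kcal/mol: 58.8 (electronic energy), 55.4 (with zero-point energy), 55.3 (enthalpy), 55.6 (free energy, harmonic, 1 atm), 55.6 (free energy, low modes after Grimme, 1 M). The barrier of the second reaction, kind by kind, in kcal/mol: 59.7 (electronic energy), 55.1 (with zero-point energy), 55.1 (enthalpy), 55.2 (free energy, harmonic, 1 atm), 55.1 (free energy, low modes after Grimme, 1 M).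

What does the zero-point energy do to each barrier? In the calculation, zero-point energy shifts the second reaction's barrier by -4.6 kcal/mol and the first reaction's by -3.4 kcal/mol; 1.2 kcal/mol lies between the two steps, and the lower one is the second reaction's. I move on to the free energy. From enthalpy to free energy (harmonic, 1 atm) the first reaction's barrier shifts by +0.3 kcal/mol and the second's by +0.1 kcal/mol: the two steps are about the same. Where does each zero-point step stand among other computed reactions of its kind? For the one that keeps its molecule whole, the first reaction's zero-point step, -3.4 kcal/mol, lies between the first and the last tenth of the 5,363 computed reactions in which one molecule stays one: median -2.2 kcal/mol, first and last tenth -3.9 kcal/mol and -0.9 kcal/mol. Among the 1,588 computed reactions in which one molecule ends as more the zero-point step has a median of -4.2 kcal/mol and its first and last tenth at -6.1 kcal/mol and -2.3 kcal/mol: the second reaction's, -4.6 kcal/mol, lies between these two tenths. The final kind of energy changes the standard state. From 1 atm to 1 M neither free-energy barrier moves: in each reaction one species becomes one saddle point. Which barrier ends on top? By the computed values, the two barriers, within 1.0 kcal/mol of each other in electronic energy, lie 0.5 kcal/mol apart in free energy (low modes after Grimme, 1 M), the first reaction's the higher. And how does this pair's zero-point step compare with other pairs of this kind? Here the zero-point step is the lower for the reaction whose molecule ends as more, as in 73 of 100 pairs of this kind.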